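`c1ccc([CH:4]=[N+:3]=[N-:2])cc1.CC[C:8]#[CH:1]>>CC[C:8]1=[CH:1][N:2]=[N:3][C@H:4]1c1ccccc1`

`CN(C)C(=O)[CH:4]=[N+:3]=[N-:2].CC[C:8]#[CH:1]>>CC[C:8]1=[CH:1][N:2]=[N:3][C@@H:4]1C(=O)N(C)C`

The two reactions shown share their class: either one, taken from left to right as drawn, is a 1,3-dipolar cycloaddition of a diazo compound to an alkyne.

The phenyl member and the dimethylcarbamoyl member share their alkyne on the left-hand side, with an ethyl group on C8 and a hydrogen on C1. Beside it stands the diazo compound, its chain running from C4, a carbon with one hydrogen, through N3 to the end nitrogen N2, with a positive formal charge on N3 and a negative one on N2. The right-hand side of each reaction is one molecule, a five-membered ring made up of C4, C8, C1, N2 and N3. That ring has two bonds the left-hand side lacks: C4-C8 and N2-C1. No link between two atoms is gone outright, but C4-N3 drops to a single bond and C8-C1 drops to a double bond, and both formal charges are gone. The one group that is changed sits on C4, on both sides of the arrow. In the phenyl member it is a phenyl ring. In the dimethylcarbamoyl member it is a carbonyl carbon carrying the oxygen and a nitrogen with two methyl groups. On the left-hand side C4 is the diazo carbon; on the right-hand side it is the ring carbon bonded to C8 and N3. Either way the group stands directly on an atom whose bonds change.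

Structures are not part of the comparison: reactants and products are those optimised at B3LYP-D3(BJ)/def2-SVP for both levels; only the level changes; the reaction energies stay electronic and in the gas phase; two reaction energies within 1.0 kcal/mol of each other are too close to call; otherwise the more negative one is named as the lower; for both members the reaction energy is taken between the separate, relaxed molecules of the two sides, right-hand side less left-hand side.

The reaction energies at B3LYP/def2-SVP are -41.8 kcal/mol (the phenyl member) and -43.4 kcal/mol (the dimethylcarbamoyl member); the difference comes to 1.6 kcal/mol, and the lower value belongs to the dimethylcarbamoyl member.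

The phenyl member's reaction energy at B3LYP-D3(BJ)/def2-SVP amounts to -49.3 kcal/mol, the dimethylcarbamoyl member's to -50.6 kcal/mol; the difference comes to 1.3 kcal/mol, and the lower value belongs to the dimethylcarbamoyl member.

The difference, the dimethylcarbamoyl member's reaction energy less the phenyl member's, is what a formal exchange would cost or give: the dimethylcarbamoyl member's reaction forwards together with the phenyl member's backwards.

The phenyl member's reaction energy shifts by -7.5 kcal/mol between B3LYP/def2-SVP and B3LYP-D3(BJ)/def2-SVP; the dimethylcarbamoyl member's shifts by -7.2 kcal/mol; that takes the difference from -1.6 kcal/mol to -1.3 kcal/mol: a change of 0.3 kcal/mol.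

For 566 counted pairs from 491 reactions of the class, 0.8 kcal/mol is the median size of a difference's change, 6.8 kcal/mol that of a reaction energy's shift; in eight pairs out of ten the change is 1.6 kcal/mol or less; ranking is possible at B3LYP/def2-SVP for 415 pairs: at B3LYP-D3(BJ)/def2-SVP the ranking comes out the same in 372, opposite in 7, too close to call in 36; this pair was itself counted for the class.

If a further pair from the class is to be judged, carry the difference at B3LYP/def2-SVP over unchanged; eight times out of ten the difference at B3LYP-D3(BJ)/def2-SVP lies within 1.6 kcal/mol of that; the lower member stays the lower in 372 of 415 pairs that can be ranked; one reaction energy alone shifts by 6.8 kcal/mol in the median, at least double the 0.8 kcal/mol of a difference; the accuracy of either level is not what these counts test.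

Held against that rule, this pair's difference changes by 0.3 kcal/mol, within the rule's 1.6 kcal/mol; and the dimethylcarbamoyl member keeps the lower reaction energy from B3LYP/def2-SVP to B3LYP-D3(BJ)/def2-SVP.

How often such an estimate holds was counted on some computed cases of the class; for further cases it may hold less often.

With the geometries unchanged, a better level, ωB97M-V/def2-TZVP, gives reaction energies of -53.0 kcal/mol for the phenyl member and -50.7 kcal/mol for the dimethylcarbamoyl member. By those values the phenyl member has the lower reaction energy, the reverse of the order found above.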